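Take the reaction as drawn, `O=[C:2]1[C@@H:6]2C[C@@H](c3c(F)c(F)c(F)c(F)c3F)[C@@H:8]([CH:1]=[CH:9]2)[O:3]1>>O=[C:2]=[O:3].Fc1c(F)c(F)c([C@@H]2C[CH:6]=[CH:9][CH:1]=[CH:8]2)c(F)c1F`, and read off which groups sit on and next to its reacting atoms. The step drawn here, read from left to right, is a retro-Diels-Alder loss of carbon dioxide from the bicyclic adduct of a 2-pyrone and an alkene. Where are the reacting atoms in this cage? C6 and C8 are the two bridgeheads, and each carries one hydrogen. Three bridges of two atoms run between them. The first is the cyclic ester: C2 is its carbonyl carbon, bonded to C6, and O3 is its ring oxygen, bonded to C8. The second is the alkene, with C9 on C6 and C1 on C8, each bearing one hydrogen. The third is saturated: a methylene group stands on C6, and a carbon bearing one hydrogen and a pentafluorophenyl group stands on C8. That aryl ring carries fluorine at all five of its free positions. Which bonds go? C6-C2 breaks and C8-O3 breaks, and no new bond forms between atoms that were apart. What leaves the cage? C2 departs with both of its oxygens as carbon dioxide, and O3-C2 rises to a double bond. What is new in the cyclohexadiene? C6-C9 rises to a double bond, C1-C8 rises to a double bond, and C9-C1 drops to a single bond. Both barriers are electronic energies in the gas phase, counted from the reactant at its lowest located minimum, on geometries from B3LYP-D3(BJ)/def2-SVP. Between B3LYP-D3(BJ)/def2-SVP and ωB97M-V/def2-TZVP this step's barrier moves by +6.7 kcal/mol: from 31.7 kcal/mol to 38.4 kcal/mol. Its class, 244 steps computed alike, has a median of +6.9 kcal/mol for that change, with eight of ten from +6.3 kcal/mol to +7.3 kcal/mol: this step lies inside that span. What carries over to a next step computed alike is the barrier at B3LYP-D3(BJ)/def2-SVP plus the class's median, with an allowance of 0.6 kcal/mol, as an estimate of the barrier at ωB97M-V/def2-TZVP: in the class itself that held for eight of ten or more of the steps. Left as it stands, this step's 31.7 kcal/mol at B3LYP-D3(BJ)/def2-SVP lies 6.7 kcal/mol from its barrier at ωB97M-V/def2-TZVP; with the median added the sum reads 38.6 kcal/mol and misses by 0.2 kcal/mol: within the allowance. This step is itself among the 244 steps counted.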